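Which groups sit on the reacting atoms? The reaction as drawn is `C[C:4](C)([CH2:2]C1CCC1)[N+:3](=[O:9])[O-:6]>>C[C:4](C)=[CH:2]C1CCC1.[N:3](=[O:9])[OH:6]`. C4 carries two methyl groups, C2 and the nitro group, which is bound through N3. C2 bears H2, a second hydrogen and a cyclobutyl group. Within the nitro group, N3 has a formal positive charge, a double bond to O9 and a single bond to O6, and O6 has a formal negative charge.

The step drawn here, read from left to right, is a five-centre loss of nitrous acid from a nitroalkane.

What stands on the product side? There are two separate molecules: the alkene `C[C:4](C)=[CH:2]C1CCC1` and nitrous acid `[O:9]=[N:3][OH:6]`. In the alkene, C2 holds one hydrogen and the cyclobutyl group. The nitrous acid has no formal charge on N3 or O6.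

Which bonds differ between the two sides? In the reactant, the atoms H2, C2, C4, N3 and O6 form one chain, with H2 and O6 at its two ends. H2 passes from C2 to O6: H2-C2 is lost and H2-O6 is the new bond. C4-N3 breaks, and N3 leaves with O6 and O9. C2-C4 rises to a double bond.

A reaction energy is the difference between the separate, relaxed molecules of the two sides; all energies are electronic energies in the gas phase; one set of geometries, optimised at B3LYP-D3(BJ)/def2-SVP, serves both levels.

From M06-2X/def2-TZVP to ωB97M-V/def2-TZVP this step's reaction energy goes from 23.2 kcal/mol to 22.5 kcal/mol: the reaction energy shifts by -0.7 kcal/mol.

Within the class, over 94 counted steps, the median shift is -0.6 kcal/mol and eight of ten fall between -0.9 kcal/mol and -0.1 kcal/mol; not among those counted, this step lies inside that span.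

For a further step in this class, its reaction energy at M06-2X/def2-TZVP less 0.6 kcal/mol stands for the one at ωB97M-V/def2-TZVP, usually to within 0.5 kcal/mol, that span's farthest reach from its median; that margin is on the change of level alone; 0.5 kcal/mol of margin on a median of 0.6 kcal/mol is more than half: what carries to a further step is the direction of the shift more than its size.

This step by the rule: 23.2 kcal/mol less 0.6 kcal/mol comes to 22.6 kcal/mol, where ωB97M-V/def2-TZVP gives 22.5 kcal/mol, a gap of 0.1 kcal/mol, inside the margin; taken over unchanged, the value at M06-2X/def2-TZVP would lie 0.7 kcal/mol from the one at ωB97M-V/def2-TZVP.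

How often such an estimate holds was counted on some computed cases of the class; for further cases it may hold less often.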